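What could the forecaster see? Only the drawn structures, the list of bonds that change, and what was asked. It saw nothing of the calculation. I take the same seat and read the structures myself.

The reactant is `C=[C:6]=[N:7][C:1](=C)[C:4](C)(C)[CH3:2]`. C1 carries the quaternary carbon C4. C4 carries the methyl carbon C2, and C2 holds H2. On the other side of C1 sits N7, and N7 is double-bonded to C6. The products are `C[C:4](C)=[CH2:2]` and `C=[CH:6][N:7]=[C:1]=C`. I set the two pictures side by side. C2-H2 breaks. C4-C1 breaks. C6-H2 forms. In the product C4-C2 is drawn double, where the reactant has it single. N7-C1 rises to a double bond. C6-N7 drops to a single bond. The reacting atoms are H2, C2, C4, C1, N7 and C6, so they close a ring of six atoms.

Now the forecast, piece by piece in thought. The forecaster reasoned that fragmentations of this type built on carbon alone would have a demanding barrier. It reasoned that C6 should take up the hydrogen readily, since it pictured C6 as an electrophilic carbon of a cumulated unit. The forecaster argued that the quaternary C4 would steady positive character as C4-C1 stretched. Against that, the forecaster judged that C4-C1 should be a strong bond, since it ends on an unsaturated carbon. It thought that bending the cumulated unit would cost energy as well. From this balance it guessed a barrier under the usual range for the all-carbon case.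

For the geometry, the forecaster expected the hydrogen to sit roughly between its two carbons. It expected C4-C1 to be clearly stretched beyond its reactant length. The forecaster reasoned that the net trade of a carbon-carbon sigma bond for a pi bond would cost energy, and that the transition state should therefore lean toward the products.

I turn to the calculation.

The RGD1 data set gives the saddle point and the energies: electronic energies at B3LYP-D3/TZVP in the gas phase, each side as the set optimised it, each molecule on its own. Ours, on the set's geometries, are the bond orders (Wiberg, IAO basis) and the IAO charges, at B3LYP-D3(BJ)/def2-SVP. The set assigned the saddle point to this reaction with a trained classifier, and it reports no path followed from it at a DFT level.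

I take the hydrogen donor bond to begin with. The optimised saddle point has a C2-H2 distance of 1.46 Å at the transition state. On this length, the forecast of 1.37 Å for C2-H2 is 0.09 Å shorter than the calculated value and counts as a hit. The partner bond to the same hydrogen comes next, with a C6-H2 distance of 1.23 Å. Side by side: C2-H2 at the transition state, 1.46 Å, is longer than C6-H2, 1.23 Å.

Now the carbon-carbon bond that breaks. The same structure shows a C4-C1 distance of 2.10 Å at the transition state. The forecast of 2.10 Å for C4-C1 is exactly the calculated value and counts as a hit.

Lengths are one view. Bond orders are the other. I find a C2-H2 bond order of 0.35 and a C6-H2 bond order of 0.57. For the two bonds to hydrogen, at the transition state, C2-H2 and C6-H2 are about equally far along. The bond from C4 to C1 has a C4-C1 bond order of 0.43 at the transition state. The three bonds that only change order come along too, with a C4-C2 bond order of 1.40, an N7-C1 bond order of 1.58 and a C6-N7 bond order of 1.39.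

How far has each bond come? In shares: C6-H2 has made 62% of its change in bond order, and C2-H2 has made 64% of its change in bond order. For the skeleton, C4-C1 has made 54% of its change in bond order. Over all of them, on average the three forming and breaking bonds stand at 60% of their change in bond order. As to where the saddle point stands between the two sides, the blind forecast that the transition state would be late holds: this is a late transition state.

The energies remain. I commit to the two sides before the height. Between reactant and products the data set has a reaction energy that comes to 22.3 kcal/mol. For the way back it has a reverse barrier of 37.6 kcal/mol above the separate products. The forward climb comes out as a barrier of 59.9 kcal/mol above the reactant. Regarding that height, the blind forecast of 45.0 kcal/mol for the barrier lies 14.9 kcal/mol under the calculated value.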